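`CC(=O)/[CH:8]=[CH:6]/[CH:3]=[CH2:9].C/[N:4]=[CH:5]/C1CC1`

What does one group on C5 do to the barrier of this ring closure, and to the way the two new bonds share the change? The cyclopropyl member is drawn as `CC(=O)/[CH:8]=[CH:6]/[CH:3]=[CH2:9].C/[N:4]=[CH:5]/C1CC1>>CC(=O)[C@@H:8]1[CH:6]=[CH:3][CH2:9][N:4](C)[C@@H:5]1C1CC1`, the 3-furyl member as `CC(=O)/[CH:8]=[CH:6]/[CH:3]=[CH2:9].C/[N:4]=[CH:5]/c1ccoc1>>CC(=O)[C@@H:8]1[CH:6]=[CH:3][CH2:9][N:4](C)[C@@H:5]1c1ccoc1`. Both start from the same diene, `[CH2:9]=[CH:3]/[CH:6]=[CH:8]/C(C)=O`, whose termini C8 and C9 meet the carbon and the nitrogen of the partner's carbon-nitrogen double bond. C8-C5 forms and C9-N4 forms, closing a six-membered ring; C6-C3 rises to a double bond, while C8-C6, C3-C9 and C5-N4 each drop to a single bond. The varied group stands on C5, one of the atoms that gains a bond. N4, the other atom of the partner's double bond, carries a methyl group in both members. Three questions are open. How high is the barrier with each group? How far has each new bond come at the transition state? How evenly do the two bonds change?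

Unless something else is named, barriers are counted from the separated molecules and given in electronic energy, in the gas phase, at ωB97M-V/def2-TZVP//B3LYP-D3(BJ)/def2-SVP. In the calculation, from the cyclopropyl member to the 3-furyl member the barrier in electronic energy above the separated molecules at ωB97M-V/def2-TZVP//B3LYP-D3(BJ)/def2-SVP in the gas phase goes down by 1.4 kcal/mol, from 22.1 kcal/mol to 20.7 kcal/mol.

Each transition state can now be taken apart bond by bond. Bond orders are Wiberg bond orders in the IAO basis, at B3LYP-D3(BJ)/def2-SVP. The bond to ask about at the outset is the one at the altered atom: C8-C5 joins C5, the carrier of the varied group, to the diene terminus C8. How far has it come in each member? The share of its change in bond order that C8-C5 has made at the transition state of the cyclopropyl member, 25%, is larger than that at the transition state of the 3-furyl member, 15%. At the other terminus stands C9-N4. Which of the two new bonds has come further in each structure? C9-N4 is further along than C8-C5 at the transition state of the cyclopropyl member, and C9-N4 is further along than C8-C5 at the transition state of the 3-furyl member. Two measures of progress remain: the two members are about the same in the mean share of their change in bond order that the two forming bonds have made and the share of its change in bond order that C9-N4 has made, all at the transition state. How evenly do the two bonds change? Here the calculation finds that the synchronicity at the transition state of the 3-furyl member, 0.43, is smaller than that at the transition state of the cyclopropyl member, 0.65. Along the path, the transition state is early in both members. The step ends in the two ring products, `CC(=O)[C@@H]1C=CCN(C)[C@@H]1C1CC1` and `CC(=O)[C@@H]1C=CCN(C)[C@@H]1c1ccoc1`, and for them the reaction energy in electronic energy between the separate, relaxed molecules of the two sides at ωB97M-V/def2-TZVP//B3LYP-D3(BJ)/def2-SVP in the gas phase for the cyclopropyl member, -28.4 kcal/mol, and that for the 3-furyl member, -27.8 kcal/mol, are about the same. Finally, back to the barriers: the barrier in electronic energy above the separated molecules at B3LYP-D3(BJ)/def2-SVP in the gas phase for the 3-furyl member, 13.1 kcal/mol, is lower than that for the cyclopropyl member, 15.9 kcal/mol.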